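What sits on and next to the reacting atoms in `C[C@@H](O)[C@@H]1[NH:5][CH2:7]1>>C[C@@H](O)[C@@H]1[NH2+:5][CH-:7]1`? The labels mark N5 and C7, a ring nitrogen and a ring carbon; H7 is a hydrogen on that carbon.

A hydrogen-nitrogen bond forms and a carbon-hydrogen bond breaks: this step and the other members of its class, steps that start from one molecule, taken from two public data sets and computed anew, share this pattern of bonds. In the steps of one class the same bonds change and the same ones share an atom; the members have at most 9 non-hydrogen atoms.

What is the starting molecule? The neutral molecule `C[C@@H](O)[C@H]1CN1` is a saturated three-membered ring made of one nitrogen and two carbons. One ring carbon carries a side chain: a carbon that bears a hydroxyl group, a methyl group and a hydrogen.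

What stands at the reacting atoms? N5 bears one hydrogen. C7 is a methylene carbon, with H7 and a second hydrogen. The carbon with the side chain is bonded to both N5 and C7, which are also bonded to each other.

Which bonds change? Both involve H7: N5-H7 forms, and C7-H7 breaks.

What is new in the product, `C[C@@H](O)[C@H]1[CH-:7][NH2+:5]1`? N5 now bears two hydrogens and a formal positive charge, and C7 bears one hydrogen and a formal negative charge. These two charged centres are directly bonded, and the molecule as a whole carries no net charge.

The geometries come from B3LYP-D3(BJ)/def2-SVP; the barriers, electronic energies in the gas phase, count from the minimum at the reactant end of the path.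

This step's barrier reads 72.5 kcal/mol at M06-2X/def2-TZVP and 70.1 kcal/mol at ωB97M-V/def2-TZVP, a move by -2.4 kcal/mol.

Eight of ten of the 223 steps of its class computed alike show a move between -2.5 kcal/mol and 0.0 kcal/mol, with a median of -1.2 kcal/mol: this step lies inside that span.

The class moves by -1.2 kcal/mol in the median, by less than its allowance; on a single step the median may help or not; what carries over to a next step computed alike is the barrier at M06-2X/def2-TZVP plus the class's median, with an allowance of 1.3 kcal/mol, as an estimate of the barrier at ωB97M-V/def2-TZVP: the sum lay that near in eight of ten or more of the steps counted.

If nothing is added, this step's barrier at M06-2X/def2-TZVP is 2.4 kcal/mol off the one at ωB97M-V/def2-TZVP; with the median added the sum reads 71.3 kcal/mol and misses by 1.2 kcal/mol: within the allowance.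

This step is one of the 223 steps counted.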